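In `C[C:1](=[CH2:9])[CH-:5][N+:6](C)=[CH2:3]>>C[C:1]1=[CH:5][N:6](C)[CH2:3][CH2:9]1`, methylene ends stand at C3 and C9, the atoms of the new bond; C1, next to C9, bears a methyl group, and N6, next to C3, bears another. As drawn, from left to right, this step is a 1,5-electrocyclisation of a C-vinyl azomethine ylide. The reactant `[CH2:9]=[C:1](C)[CH-:5][N+:6](=[CH2:3])C` is an open chain with two formal charges: C5, which carries one hydrogen, is negative, and N6, which is positive, is joined to C5, to its methyl group and, by a double bond, to C3. C1 is joined to C5 by a single bond and to C9 by a double bond. The product `C[C:1]1=[CH:5][N:6](C)[CH2:3][CH2:9]1` is a five-membered ring with one nitrogen in it and with no formal charge on any atom. C3-C9 is the new bond and closes that ring, and no bond of the reactant is gone. C1-C5 rises to a double bond, while N6-C3 drops to a single bond and C1-C9 drops to a single bond. Each reaction energy is taken between the reactant and the product, each at its lowest located minimum; one set of geometries, optimised at B3LYP-D3(BJ)/def2-SVP, serves both levels; all energies are electronic energies in the gas phase. From B3LYP-D3(BJ)/def2-SVP to B3LYP-D3(BJ)/def2-TZVP this step's reaction energy goes from -39.1 kcal/mol to -35.7 kcal/mol: the reaction energy shifts by +3.4 kcal/mol. Among the 124 steps counted for this class, shifts run from +2.3 kcal/mol to +3.9 kcal/mol in eight cases of ten, with a median of +2.9 kcal/mol; among those counted, this step lies inside that span. Given a further step of the class, the reaction energy at B3LYP-D3(BJ)/def2-TZVP is estimated as the one at B3LYP-D3(BJ)/def2-SVP plus 2.9 kcal/mol, give or take 1.0 kcal/mol (how far the span above reaches from its median); the margin tells how well the one level can stand in for the other in this class, not how accurate either is. For this step the rule yields -39.1 kcal/mol plus 2.9 kcal/mol, that is -36.2 kcal/mol; at B3LYP-D3(BJ)/def2-TZVP the calculation gives -35.7 kcal/mol; the difference, 0.5 kcal/mol, is inside the margin.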